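What is the barrier of this step at two levels of theory, where does the difference between them stand among the steps of its class, and what allowance does a next step of that class need?

In the step `C/[N:2]=[CH:7]\N.C/[N:4]=[CH:6]/O>>C[N:2]1[CH:7](N)[N:4](C)[CH:6]1O`, a methyl group sits on each of the nitrogens N2 and N4, an amino group on C7 and a hydroxyl group on C6. By its class are meant the steps of two public data sets, computed anew, that share its pattern of bonds formed, broken and changed in order between the same elements.

One molecule is an amidine. Its carbon C7 carries one hydrogen and the amino group and is doubly bonded to N2, which carries a methyl group. The other molecule is an imidic acid. Its carbon C6 carries one hydrogen and the hydroxyl group and is doubly bonded to N4, which carries the other methyl group. Each molecule brings one carbon-nitrogen double bond to the step, with one carbon end and one nitrogen end.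

The new bonds join these ends crosswise: carbon C6 of the imidic acid bonds to nitrogen N2 of the amidine, and nitrogen N4 of the imidic acid bonds to carbon C7 of the amidine. Two bonds form, C6-N2 and N4-C7. C6-N4 drops to a single bond, and C7-N2 drops to a single bond. The amino and hydroxyl groups stay on their carbons, with their hydrogens in place. At the transition state the reacting atoms form a ring of four atoms.

The product is a saturated four-membered ring, with nitrogen and carbon alternating around it. In it, N2 and N4 each bear a methyl group and two ring carbons, while C7 bears the amino group and C6 the hydroxyl group, each beside one hydrogen and two ring nitrogens.

On geometries from B3LYP-D3(BJ)/def2-SVP throughout: electronic energies in the gas phase, with barriers from the separated molecules. From B3LYP/def2-SVP to B3LYP-D3(BJ)/def2-SVP this step's barrier goes from 44.6 kcal/mol to 38.8 kcal/mol: by -5.8 kcal/mol. Of its class 31 steps are computed alike: for them that move has a median of -6.5 kcal/mol, and eight of ten lie between -6.9 kcal/mol and -5.5 kcal/mol: this step lies inside that span. The barrier at B3LYP/def2-SVP with the class's median added came within 1.0 kcal/mol of the barrier at B3LYP-D3(BJ)/def2-SVP in eight of ten or more of these steps: allow for as much on a next step of the class. For this step the sum is 38.1 kcal/mol and the barrier at B3LYP-D3(BJ)/def2-SVP 38.8 kcal/mol: 0.7 kcal/mol apart, within the allowance; without the median added the miss is 5.8 kcal/mol; this step is itself among the 31 steps counted.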